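`CC(C)(C)[C:9]([C+](F)[CH:4]=[CH2:3])=[CH2:2]`

The bond to make is C3-C2 in `CC(C)(C)[C:9]([C+](F)[CH:4]=[CH2:3])=[CH2:2]>>CC(C)(C)[C:9]1=C(F)[CH+:4][CH2:3][CH2:2]1`, and nothing in that drawing has to break. Read the left side from the charge outward. The positive charge is drawn on the carbon that carries the fluorine. That carbon has two neighbours in the chain: C4, which is double-bonded to the methylene end C3, and C9, which is double-bonded to the methylene end C2. C9 also carries the tert-butyl group. So the two methylene ends are the atoms that get joined, and the new ring runs through C3, C4, the fluorine-bearing carbon, C9 and C2. The product `CC(C)(C)C1=C(F)[CH+]CC1` holds a five-membered ring.

On the right side the rest of the drawing has moved too. C3-C4 drops to a single bond, and C9-C2 drops to a single bond. A new double bond stands between C9 and the fluorine-bearing carbon, and the positive charge is now drawn on C4. The tert-butyl group stays on C9 and the fluorine stays on its carbon.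

As drawn, from left to right, this step is a 4 pi electrocyclic ring closure of a pentadienyl cation.

A chemist who wants this ring made needs to know what it costs to reach the top of the path and where that top lies. In the figures that come, barriers are counted from the minimum at the reactant end of the path; unless something else is named they are given in electronic energy, in the gas phase, at B3LYP-D3(BJ)/def2-SVP, and bond orders are Wiberg bond orders in the IAO basis.

Take C3 and C2 as the pair to watch. 1% into the stretch of the path in which the bonds change, the electronic energy at B3LYP-D3(BJ)/def2-SVP in the gas phase stands at 2.8 kcal/mol above the minimum at the reactant end of the path; C3-C2 is 2.73 Å long (bond order 0.12).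

Where does the transition state lie? The transition state comes at 43% of the stretch of the path in which the bonds change. And what do C3 and C2 look like at that place? 43% into the stretch of the path in which the bonds change, the electronic energy at B3LYP-D3(BJ)/def2-SVP in the gas phase stands at 7.8 kcal/mol above the minimum at the reactant end of the path; C3-C2 is 2.28 Å long (bond order 0.35). How far has the bond change come there? Judged by how far the bond change has come at the transition state, 31% (under 40% early, over 60% late), the transition state is early; the per cent of the stretch says where it lies on the way, which is another measure.

How high is the barrier? The calculation gives a barrier of 7.8 kcal/mol in electronic energy above the minimum at the reactant end of the path at B3LYP-D3(BJ)/def2-SVP in the gas phase. Beside it stands a barrier of 7.9 kcal/mol in electronic energy above the minimum at the reactant end of the path at ωB97M-V/def2-TZVP//B3LYP-D3(BJ)/def2-SVP in the gas phase. The path runs in one stage.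

Where along the stretch is C3-C2 half changed? C3-C2 is half changed at 58% of the stretch of the path in which the bonds change.

Now C3 and C2 once more. 98% into the stretch of the path in which the bonds change, the electronic energy at B3LYP-D3(BJ)/def2-SVP in the gas phase stands at 16.6 kcal/mol below the minimum at the reactant end of the path; C3-C2 is 1.60 Å long (bond order 0.95).

At 98% of that stretch the path is not yet at its end: the energy there lies 8.0 kcal/mol above the minimum at the product end of the path. The step has a reaction energy in electronic energy between the minima at the two ends of the path at B3LYP-D3(BJ)/def2-SVP in the gas phase that comes to -24.6 kcal/mol.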